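The step as drawn: `c1c(F)ccc(c1)/[N:11]=[CH:4]\c1nc(oc1)SC.[C:8]1([N:9]2[C@@H](CCC2)[C:2](=O)[OH:6])CCOC[CH:1]=1>>c1(ccc([NH:11][C@@H:4]([C@H:1]2/[C:8](=[N+:9]3/[C@@H](CCC3)[C:2]([O-:6])=O)CCOC2)c2nc(SC)oc2)cc1)F`.

C4 is the imine carbon. It bears a ring holding oxygen and nitrogen, and N11, doubly bonded to it, bears a fluorinated benzene ring. C1 is a ring carbon doubly bonded to C8, and C8 bears N9, the nitrogen of the proline ring. On that proline ring sits a carboxylic acid, with C2 as its carbon and H6 on O6.

Between the two sides, C4-C1 forms, N11-H6 forms and H6-O6 breaks. C8-C1 drops to a single bond, N9-C8 rises to a double bond and C4-N11 turns into a single bond. The product carries a positive charge on N9 and a negative charge on O6.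

The drawing shows an addition of a proline enamine to an imine.

How high is the saddle point of this step, and which number is meant by its barrier? One convention holds for the energies here: gas-phase electronic energy is meant, measured from the isolated molecules, if nothing else is said. A neural network potential named OrbMol v2 supplied both geometries and energies. The calculation assigns the step an 8.0 kcal/mol barrier in electronic energy above the separated molecules. The barrier comes from one initial conformer.

What becomes of that number when the kind of energy changes? The treatment of low modes after Grimme gives each vibration an entropy between that of a harmonic oscillator and that of a free rotor, closer to the rotor the softer the vibration, while zero-point energy and enthalpy stay harmonic. On the scale of free energy (298 K, 1 atm, low modes treated after Grimme), the barrier counted from the separate molecules is 17.0 kcal/mol higher than in electronic energy. The same saddle point now carries a 25.0 kcal/mol barrier in free energy above the separate molecules.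

And what if the count begins elsewhere? Two reacting molecules offer two zeros. Counting from the partners' complex instead of the separate molecules adds 11.3 kcal/mol to the electronic barrier. The computed step then has a 19.3 kcal/mol barrier in electronic energy above the partners' complex. Beside it stands a 20.9 kcal/mol barrier in free energy above the complex of both partners.

Where does the step lead? The computation yields a 3.8 kcal/mol reaction energy in electronic energy from the first minimum to the last (a count that starts at the reactant complex). The potential was fitted to ωB97M-V/def2-TZVPD. A fit to DFT on similar steps lowered the energy of the saddle point by three tenths of a kcal/mol. The electronic energies include no zero-point energy, while a hydrogen moves in this step.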